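The first thought on seeing `CC(C)(C)c1cc(NC(=O)Nc2ccc(Oc3ccnc4[nH]c(=O)cnc34)cc2[S@@:9]([CH2:5][CH:3]=[CH2:6])=[O:2])n(-c2ccccc2)n1>>c1(-n2c(NC(=O)Nc3c([S:9][O:2][CH2:6][CH:3]=[CH2:5])cc(cc3)Oc3c4ncc(=O)[nH]c4ncc3)cc(C(C)(C)C)n2)ccccc1` goes to the sulfur atom S9, which carries O2, C5 and an aryl ring. As drawn, the step is a [2,3]-sigmatropic shift of an allyl sulfoxide. In the drawn product, C6-O2 forms and C5-S9 breaks, while S9-O2 becomes a single bond, C3-C5 becomes a double bond and C6-C3 falls to a single bond.

The forecaster reasoned that sulfur would fall from its oxidized state to divalent sulfur. It reasoned that a strongly polarized sulfur-oxygen bond would be traded for a weak sulfur-oxygen single bond. The forecaster expected the new carbon-oxygen bond to compensate only in part, so the step should be uphill overall. The compact ring and good orbital overlap should ease the step. The aryl group on sulfur might conjugate slightly with the developing sulfur centre, and that should help a little. The urea hydrogen on the neighbouring ring carbon should make a weak contact with O2 in the reactant. The forecaster reasoned that this contact would weaken as O2 lost charge and engaged C6, and that the barrier should rise slightly on that account. The forecaster reasoned that the large, soft sulfur atom would allow C5-S9 to stretch substantially at the transition state. The forecaster expected C6-O2 to remain long at the transition state as well.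

Gas-phase electronic energy is meant, measured from the minimum at the start of the path. Both geometries and energies were obtained with a neural network potential named OrbMol v2. For this step the calculation shows a barrier of 29.1 kcal/mol. The blind forecast of 21.0 kcal/mol for the barrier came out 8.1 kcal/mol too low. The step also carries a 3.1 kcal/mol reaction energy between the two end minima. A single starting conformer underlies the barrier.

Now the bonds themselves. GFN2-xTB provided the bond orders, of Wiberg's kind. The saddle point shows a C6-O2 bond order of 0.34 at the saddle point and a C5-S9 bond order of 0.34. Beside them stand an S9-O2 bond order of 1.54, a C3-C5 bond order of 1.52 and a C6-C3 bond order of 1.43. For the bond to sulfur, the optimised structures have a C5-S9 separation of 1.83 Å at the reactant end of the path and C5-S9 measuring 2.46 Å in the transition structure. The guess of 2.35 Å for C5-S9 turned out 0.11 Å too short. For the new bond to oxygen, the computed geometries have a C6-O2 length of 1.44 Å at the path's product end and C6-O2 measuring 2.00 Å in the transition structure. The forecast of 2.05 Å for C6-O2 was 0.05 Å too long. The potential was built to copy ωB97M-V with def2-TZVPD. To match DFT on like steps, the energy of the saddle point was lowered by three tenths of a kcal/mol. The drawing leaves out a hydrogen bond from a hydrogen on nitrogen to O2, present at the start and at the saddle point.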